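How does this step run, `c1ccc([C:4]#[N+:3][S-:9])cc1.CO[C:1](C)=[CH2:8]>>CO[C@:1]1(C)[C:4](c2ccccc2)=[N:3][S:9][CH2:8]1`, and how high is its barrier?

Start with the drawing. Partner A is `[S-:9][N+:3]#[C:4]c1ccccc1`, which bears N3, C4 and S9, and partner B is `[CH2:8]=[C:1](C)OC`, which bears C1 and C8. In partner A, C4 carries a phenyl ring and a triple bond to N3, and N3 carries S9, with a formal positive charge on N3 and a formal negative charge on S9. In partner B, C1 carries a methoxy group and a methyl group and is doubly bonded to C8, a bare methylene end.

The step drawn here, read from left to right, is a 1,3-dipolar cycloaddition of a nitrile sulfide to an alkene.

Two bonds form, C4-C1 and S9-C8. As drawn, C4-N3 drops to a double bond and C1-C8 drops to a single bond. The product is drawn with a five-membered ring.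

Now, what could one foresee from the structures alone? The forecaster reasoned that the methoxy group would feed electron density into the double bond and would make C8 the nucleophilic end. It mistook the soft sulfur end for the natural acceptor for C8, though the electrophilic end of a nitrile sulfide is the carbon, and from that premise it reasoned that S9-C8 should be further along than C4-C1 at the transition state. The forecaster expected C4-C1 to lag because positive charge at C1 would be stabilised by the oxygen lone pair. The forecaster pictured S9-C8 as the shorter of the two distances at the transition state. The forecaster judged both partners to be reactive, but it reasoned that joining C4 to the substituted C1 would cost something in the barrier.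

Let us go to the saddle point. The optimised structure has 2.24 Å for C4-C1 and 2.60 Å for S9-C8 at the transition state. For the carbon-carbon contact, the forecast of 2.48 Å for C4-C1 turned out 0.24 Å too long. The forecast of 2.36 Å for S9-C8 turned out 0.24 Å too short. For comparison, the ring in the product has a C4-C1 distance of 1.55 Å at the product end of the path and an S9-C8 distance of 1.84 Å.

How far has each bond come? Bond orders are Wiberg bond orders in the IAO basis and charges are IAO charges, at B3LYP-D3(BJ)/def2-SVP. The bond order of C4-C1 at the transition state, 0.31, and that of S9-C8, 0.32, are about the same. C4-C1 has made 33% of its change in bond order at the transition state, and S9-C8 has made 33% of its change in bond order. The blind forecast that S9-C8 would be further along than C4-C1 at the transition state stays open: the calculation does not settle it. The two multiple bonds of the partners stand at a bond order of 2.07 for C4-N3 at the transition state and a bond order of 1.50 for C1-C8.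

Where on the path does this point lie? This is an early transition state, and the path has a single stage.

Now for the height of the climb. Energies are given in electronic energy at ωB97X-D/def2-TZVP//B3LYP-D3(BJ)/def2-SVP in the gas phase and a barrier is counted from the complex of the two partners, unless something else is named. The calculation arrives at a barrier of 25.3 kcal/mol in electronic energy above the complex of the two partners at ωB97X-D/def2-TZVP//B3LYP-D3(BJ)/def2-SVP in the gas phase. The blind forecast of 13.0 kcal/mol for the barrier in electronic energy above the complex of the two partners at ωB97X-D/def2-TZVP//B3LYP-D3(BJ)/def2-SVP in the gas phase turned out 12.3 kcal/mol too low.

What does it take to bend each partner into shape? The electronic distortion energy of partner B at B3LYP-D3(BJ)/def2-SVP in the gas phase, 11.3 kcal/mol, is smaller than that of partner A, 21.2 kcal/mol. Against that cost stands an electronic interaction energy of -21.3 kcal/mol between the two distorted partners at the transition state at B3LYP-D3(BJ)/def2-SVP in the gas phase.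

Where does the step end? Past the saddle point comes a reaction energy that comes to -34.5 kcal/mol in electronic energy between the minima at the two ends of the path at ωB97X-D/def2-TZVP//B3LYP-D3(BJ)/def2-SVP in the gas phase.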